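On seeing `c1ccc([N+:6](=[CH2:2])[O-:8])cc1.C[C:1](C=O)=[CH2:9]>>C[C@:1]1(C=O)[O:8][N:6](c2ccccc2)[CH2:2][CH2:9]1` the forecaster reasoned that C2, which bears no substituent, should be quite reactive. The step drawn here, read from left to right, is a 1,3-dipolar cycloaddition of a nitrone to an alkene. Here partner A is `[CH2:2]=[N+:6]([O-:8])c1ccccc1`, which bears C2, N6 and O8, and partner B is `[CH2:9]=[C:1](C)C=O`, which bears C1 and C9.

Before any number, what can be read off the drawing? C2 carries two hydrogens and is joined to N6, which also bears O8 and the phenyl group. C1 carries the methyl and formyl groups, and C9 is a methylene end. C2-C9 forms and O8-C1 forms, and the product ring holds five atoms: O8, N6, C2, C9 and C1. The transition state under discussion is exo, with the formyl group s-cis to the C9-C1 double bond.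

What has to be settled next is how the two new bonds share the work. The forecaster reasoned that C1 would become a quaternary centre. It also thought that the terminus C9 would offer the better orbital coefficient. It concluded that bond formation at C9 should run ahead of bond formation at C1. It expected C2-C9 to be the shorter bond at the transition state, and it expected O8-C1 to be clearly longer.

And the height of the pass? The forecaster argued that the formyl group would lower the acceptor orbital of the alkene. It expected the new quaternary centre and the loss of conjugation at C1 to add some cost. From these the forecaster inferred one figure for the barrier. The forecaster reasoned that a strongly exothermic step should have an early transition state. That would leave both forming bonds long against their final lengths.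

Each of these claims needs its own test, and the energy comes first. Energies are given in electronic energy at ωB97M-V/def2-TZVP//B3LYP-D3(BJ)/def2-SVP in the gas phase and a barrier is counted from the separated molecules, unless something else is named. What separates the two ends of the step? The calculation has a -36.3 kcal/mol reaction energy in electronic energy between the separate, relaxed molecules of the two sides at ωB97M-V/def2-TZVP//B3LYP-D3(BJ)/def2-SVP in the gas phase. How high is the pass between them? The computed path shows a barrier that comes to 7.5 kcal/mol in electronic energy above the separated molecules at ωB97M-V/def2-TZVP//B3LYP-D3(BJ)/def2-SVP in the gas phase. The blind forecast of 15.0 kcal/mol for the barrier in electronic energy above the separated molecules at ωB97M-V/def2-TZVP//B3LYP-D3(BJ)/def2-SVP in the gas phase turned out 7.5 kcal/mol too high.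

Which pair of frontier orbitals deserves attention? The gap from the HOMO of partner A to the LUMO of partner B at B3LYP-D3(BJ)/def2-SVP, 4.3 eV, is smaller than the gap from the HOMO of partner B to the LUMO of partner A at B3LYP-D3(BJ)/def2-SVP, 5.5 eV.

Now the geometry of the saddle point, one bond at a time. The optimised structure has C2-C9 at 2.09 Å at the transition state. The forecast of 2.15 Å for C2-C9 turned out 0.06 Å too long, which counts as a hit. The other new bond stands with O8-C1 at 2.41 Å. The forecast of 2.40 Å for O8-C1 turned out 0.01 Å too short, which counts as a hit. Where do these two bonds finish? The path closes with C2-C9 at 1.53 Å at the product end of the path and O8-C1 at 1.46 Å.

A distance says nothing direct about bonding, so a second measure is needed. By bond order is meant the Wiberg bond order in the IAO basis, by charge the IAO charge, at B3LYP-D3(BJ)/def2-SVP. The new bonds show a bond order of 0.43 for C2-C9 at the transition state and a bond order of 0.20 for O8-C1. What of the two bonds drawn double in the reactants? Their values are a bond order of 1.33 for C2-N6 at the transition state and a bond order of 1.48 for C9-C1. And the charge on the oxygen? The path carries -0.51 e on O8 at the reactant end of the path, then -0.45 e on O8 at the transition state.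

How much of the whole change has happened at the saddle point? C2-C9 has covered 43% of the way to its product bond order, and O8-C1 has covered 21% of the way to its product bond order. On average the two forming bonds stand at 32% of their change in bond order. How many stages does the path have? The path has a single stage. Where on it does the saddle point stand? The blind forecast that the transition state would be early holds: the transition state is early.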